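`C[C:4](=O)[O:6]/[C:5](C)=[C:7](/CC#N)[C:1](C(F)(F)F)=[O:2]`

Start with the groups. C4 is the carbonyl carbon of an acetyl group, and it is bonded to O6. O6 is bonded to C5, which carries a methyl group and is double-bonded to C7. C7 carries a cyanomethyl group and is bonded to C1, the carbonyl carbon that bears O2 and the trifluoromethyl group. So O2 and O6 stand at the two ends of the three-carbon chain C1, C7, C5, and the acetyl group is on O6. The reaction as drawn is `C[C:4](=O)[O:6]/[C:5](C)=[C:7](/CC#N)[C:1](C(F)(F)F)=[O:2]>>C[C:4](=O)[O:2]/[C:1](C(F)(F)F)=[C:7](/CC#N)[C:5](C)=[O:6]`. As drawn, from left to right, this step is a 1,5-shift of an acyl group between the two oxygens of an enol ester of a 1,3-dicarbonyl compound.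

What has to change? O6-C4 breaks and O2-C4 forms. In the drawing, C5-O6 rises to a double bond and C1-C7 rises to a double bond, while O2-C1 drops to a single bond and C7-C5 drops to a single bond.

Where does any number for this step come from? The saddle point and the minima on both sides were optimised at B3LYP-D3(BJ)/def2-SVP, and every other level named here is a single point on those geometries. Two questions are open. How high is the barrier to this transfer of the acetyl group? How far does that number differ from level to level?

One convention needs stating: barriers are counted from the reactant at its lowest located minimum; unless something else is named they are given in electronic energy, in the gas phase, at B3LYP-D3(BJ)/def2-SVP.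

What does a change of level do? Going from B3LYP-D3(BJ)/def2-SVP to PBE0-D3(BJ)/def2-TZVP//B3LYP-D3(BJ)/def2-SVP, in electronic energy in the gas phase, moves the barrier, counted from the reactant at its lowest located minimum, by 0.0 kcal/mol, which counts as about the same. And the remaining level? Going from B3LYP-D3(BJ)/def2-SVP to ωB97M-V/def2-TZVP//B3LYP-D3(BJ)/def2-SVP, in electronic energy in the gas phase, raises the barrier, counted from the reactant at its lowest located minimum, by 1.8 kcal/mol.

A shift gives a difference, and the heights are still to be named. Reaching the saddle point costs a barrier of 12.7 kcal/mol in electronic energy above the reactant at its lowest located minimum at B3LYP-D3(BJ)/def2-SVP in the gas phase. For the first single point, the figure is a barrier of 12.7 kcal/mol in electronic energy above the reactant at its lowest located minimum at PBE0-D3(BJ)/def2-TZVP//B3LYP-D3(BJ)/def2-SVP in the gas phase. For the second, the calculation has a barrier of 14.5 kcal/mol in electronic energy above the reactant at its lowest located minimum at ωB97M-V/def2-TZVP//B3LYP-D3(BJ)/def2-SVP in the gas phase.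

That leaves the other end of the path: where does the product lie against the reactant? The two sides are separated by a reaction energy of 1.8 kcal/mol in electronic energy between the separate, relaxed molecules of the two sides at B3LYP-D3(BJ)/def2-SVP in the gas phase. The first single point yields a reaction energy of 2.0 kcal/mol in electronic energy between the separate, relaxed molecules of the two sides at PBE0-D3(BJ)/def2-TZVP//B3LYP-D3(BJ)/def2-SVP in the gas phase. The second yields a reaction energy of 1.2 kcal/mol in electronic energy between the separate, relaxed molecules of the two sides at ωB97M-V/def2-TZVP//B3LYP-D3(BJ)/def2-SVP in the gas phase.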